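`[Pd+:1](<-[P:5](C(C)C)(C(C)C)C(C)C)(<-[OH:2][B-:6](O)(O)[c:4]1cccs1)[c:3]1c(C)noc1NS(c1c(C(=O)Nc2c(C)c(c(c(c2C)C)C)C)scc1)(=O)=O`

Both sides of this step keep the same frame: P5 and C3 stay on Pd1, O2 stays between Pd1 and B6, and the isoxazole at C3 keeps its sulfonamide arm, which runs to a second thiophene ring and an amide on a pentamethylphenyl ring. Here is the step.

`[Pd+:1](<-[P:5](C(C)C)(C(C)C)C(C)C)(<-[OH:2][B-:6](O)(O)[c:4]1cccs1)[c:3]1c(C)noc1NS(c1c(C(=O)Nc2c(C)c(c(c(c2C)C)C)C)scc1)(=O)=O>>[Pd:1]([c:4]1sccc1)([c:3]1c(noc1NS(c1c(scc1)C(Nc1c(C)c(C)c(c(c1C)C)C)=O)(=O)=O)C)(<-[P:5](C(C)C)(C(C)C)C(C)C)<-[OH:2][B:6](O)O`

A neural network potential named OrbMol v2 yielded the geometries and energies. Now for the reading of the drawing. The drawing shows a transmetalation from a bound boronate. Pd1 holds C3 of the isoxazole ring and O2 of a hydroxyl group on boron. The phosphine is triisopropylphosphine, bound through P5. B6 carries two further hydroxyl groups besides O2, along with the thienyl carbon C4. The drawing puts a plus charge on Pd1 and a minus charge on B6 at the start, and both charges are gone at the end. At the start C4 is bound to B6 and already reaches the fourth site on Pd1. C4 leaves B6 for Pd1. This is a single step of the cycle, from a complex taken as formed.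

The forecaster read the start as a zwitterion, a cationic palladium held by the hydroxyl oxygen O2 of an anionic boronate, with C4 already leaning into the open site opposite P5, and judged that the step needed little reorganisation. The four-membered ring of Pd1, O2, B6 and C4 only had to tighten while electron density moved from the C4-B6 bond onto the metal. The thiophene, bonded through its carbon next to sulfur, looked electron-rich and the boronate was anionic, so the forecaster thought the carbon would migrate easily, with some strain from the bulky phosphine and the crowded isoxazolyl group, and settled on a modest barrier. The saddle point was pictured as early to middling, with the forming bond already well along and the breaking bond only partly stretched. For the end, the forecaster weighed a true palladium-carbon bond, a neutral boric acid held through O2 and the collapse of charge separation against a weaker oxygen donor opposite C3 and the lost carbon-boron bond, and called the step clearly downhill.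

The potential approximates ωB97M-V in def2-TZVPD. Energies first. Values are gas-phase electronic energy, measured from the starting form. The calculation lands on a barrier of 12.8 kcal/mol. The path was followed from one initial conformer. The guess for the barrier, 9.0 kcal/mol, was 3.8 kcal/mol too low. The end lies 1.9 kcal/mol above the start. The profile also carries 10.9 kcal/mol for the reverse step. The forecast of -18.0 kcal/mol for the end minus the start turned out 19.9 kcal/mol too low.

On to the two bonds in play. Pd1-C4 passes from 2.40 Å before the step to 2.15 Å at the transition state and to 2.04 Å after the step. For the forming bond at the saddle point the forecast was 2.19 Å, 0.04 Å too long. C4-B6 passes from 1.65 Å before the step to 2.02 Å at the transition state. The guess for the breaking bond at the transition state, 1.85 Å, came out 0.17 Å too short.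

The oxygen contacts come next. Before the step B6-O2 is 1.54 Å, at the transition state 1.46 Å, after the step 1.40 Å. Before the step Pd1-O2 is 2.15 Å, at the saddle point 2.18 Å. Pd1-P5 is 2.31 Å at the saddle point, against 2.26 Å before the step and 2.38 Å after the step.

Last, the angles. The angle Pd1-C4-B6 is 86° before the step and 78° at the saddle. At the saddle point C4 stands opposite P5, and O2 opposite C3. The angle P5-Pd1-C4 is 175° in the transition state and 179° after the step.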